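The acetoxymethyl member: `CC(=O)OC[C:9]1=[CH:6][C@H:7](C)[S:5](=O)(=O)[CH2:3]1>>CC(=O)OC[C:9](/[CH:6]=[CH:7]/C)=[CH2:3].O=[S:5]=O`. The 4-cyanophenyl member: `C[C@H:7]1[CH:6]=[C:9](c2ccc(C#N)cc2)[CH2:3][S:5]1(=O)=O>>C/[CH:7]=[CH:6]/[C:9](c1ccc(C#N)cc1)=[CH2:3].O=[S:5]=O`. Each of the two reactions drawn here, read from left to right, is a cheletropic loss of sulfur dioxide from a 3-sulfolene to a diene.

Same in both: the reactant is a five-membered ring of one sulfur and four carbons. Going round, the ring runs S5, C3, C9, C6, C7 and back to S5. S5 carries two oxo oxygens, C3 is a methylene, C6-C9 is the ring double bond, and C7 is a stereocentre carrying one hydrogen and a methyl group.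

Bond changes, read off the drawings: C7-S5 breaks and C3-S5 breaks, with no new bond between atoms that start apart. C6-C9 drops to a single bond. C7-C6 rises to a double bond, and C9-C3 rises to a double bond. Sulfur leaves with its two oxygens as sulfur dioxide, one of the two products. The other is an open-chain diene with a methylene end at C3 and the methyl group on C7, drawn trans across C7-C6.

The one change is the group on C9. In the acetoxymethyl member, C9 holds a methylene carbon bearing the acetate oxygen. In the 4-cyanophenyl member, C9 is bonded directly to a benzene ring, with the cyano group para to that bond. C9 belongs to neither breaking bond; it is next to C3, which is bonded to S5, and both of its chain bonds change order. The diene keeps the group on C9, an inner carbon of the chain C3, C9, C6, C7.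

A gap is called only where it is larger than 1.0 kcal/mol; the energies in both media rest on the geometries optimised in the gas phase; all barriers here are electronic energies from one level, B3LYP-D3(BJ)/def2-SVP; the two barriers have the same kind of zero: the reactant at its lowest located minimum. In the gas phase, the acetoxymethyl member has a barrier of 16.2 kcal/mol and the 4-cyanophenyl member one of 19.0 kcal/mol: the two lie 2.8 kcal/mol apart, and the acetoxymethyl member has the lower barrier. The barriers in a conductor-like polarizable continuum model of acetonitrile are 18.6 kcal/mol for the acetoxymethyl member and 20.1 kcal/mol for the 4-cyanophenyl member; between the two lies a gap of 1.5 kcal/mol, the acetoxymethyl member being the lower. The change from the gas phase to the conductor-like model of acetonitrile moves the acetoxymethyl member's barrier by +2.4 kcal/mol and the 4-cyanophenyl member's by +1.1 kcal/mol; the gap between the two, counted as the 4-cyanophenyl member's barrier less the acetoxymethyl member's, changes from +2.8 kcal/mol to +1.5 kcal/mol, by 1.3 kcal/mol. Over 397 counted pairs, made of 293 reactions of this class, the median size of a barrier's move is 0.9 kcal/mol, that of a gap's move 0.7 kcal/mol; 1.5 kcal/mol or less is the move of eight gaps in ten; counted over the 225 pairs whose gap is called in the gas phase: the same order in the conductor-like model of acetonitrile in 173, the other order in 1, too close to call in 51; this pair is one of those counted. Where a further pair of the class comes in, the gap in the gas phase carries over to the conductor-like model of acetonitrile as it is, within 1.5 kcal/mol in eight cases of ten; a single barrier moves further, though by less than twice as much: 0.9 kcal/mol in the median against 0.7 kcal/mol; the 1.5 kcal/mol comes from the spread of the gaps' moves and says nothing of the error of the continuum model. With 1.3 kcal/mol, the move of this pair's gap lies within the allowance of 1.5 kcal/mol; the acetoxymethyl member has the lower barrier in the gas phase and in the conductor-like model of acetonitrile alike: the order holds.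

How often such an estimate holds was counted on some computed cases of the class; for further cases it may hold less often.

The gas-phase barriers are better taken from ωB97M-V/def2-TZVP, which on the same geometries gives 30.7 kcal/mol for the acetoxymethyl member and 32.1 kcal/mol for the 4-cyanophenyl member. In acetonitrile, by the same solvent shifts as above, they become 33.1 kcal/mol for the acetoxymethyl member and 33.2 kcal/mol for the 4-cyanophenyl member, so there the two barriers are too close to rank.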